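Start with the groups on and next to the reacting atoms, in the reaction as drawn: `C[C:7]#[N+:5][C-:1](Cl)[CH:6]=[CH2:3]>>C[C:7]1=[N:5][C:1](Cl)=[CH:6][CH2:3]1`. As drawn, from left to right, this step is a 1,5-electrocyclisation of a C-vinyl nitrile ylide.

What do you find at one end of the chain? C7 carries the methyl group and is triply bonded to N5, and N5 bears the formal plus charge. Next along comes C1, with the formal minus charge, and C1 carries two things: a chlorine atom and the vinyl group. That vinyl group is made of C6 and C3. C6 has one hydrogen, and C3 is a methylene end with two hydrogens and no substituent.

How long is the chain you are looking at? Count it with me: C7, N5, C1, C6, C3, five atoms in a row, with the methyl group and the chlorine atom as branches.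

So which bonds change? The two ends of the chain meet: C7-C3 forms, and it is the one bond here between atoms that are unconnected in the reactant. C1-C6, a single bond as drawn in the reactant, rises to a double bond. C6-C3, the double bond of the vinyl group, drops to a single bond. C7-N5, the triple bond, drops to a double bond. The bonds to the chlorine atom and to the methyl group stay as they are.

And what is new in the product, `C[C:7]1=[N:5][C:1](Cl)=[CH:6][CH2:3]1`? It is a five-membered ring of one nitrogen atom and four carbon atoms, with no formal charge on any atom. C7 keeps its methyl group, C1 keeps its chlorine atom, and C3 is now the methylene of the ring.

Both barriers are electronic energies in the gas phase, counted from the reactant at its lowest located minimum, on geometries from B3LYP-D3(BJ)/def2-SVP. This step's barrier is 13.5 kcal/mol at B3LYP-D3(BJ)/def2-SVP and 12.5 kcal/mol at B3LYP-D3(BJ)/def2-TZVP: it moves by -1.0 kcal/mol. The 66 steps of its class computed alike show -0.7 kcal/mol in the median for that change, eight of ten between -1.2 kcal/mol and -0.5 kcal/mol: this step lies inside that span. What to allow for on a next step of this class computed alike: 0.5 kcal/mol around the barrier at B3LYP-D3(BJ)/def2-SVP with the class's median added, as in eight of ten or more of these steps. This step's own sum, 12.8 kcal/mol, misses its barrier at B3LYP-D3(BJ)/def2-TZVP by 0.3 kcal/mol: within the allowance; with nothing added the two barriers lie 1.0 kcal/mol apart; this step is itself among the 66 steps counted.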